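Bonds to make and break in `C[NH:2][CH:4]=O.[H]/N=[CH:7]\[CH2:5]C>>C[CH2:5][CH:4]=O.[H]/N=[CH:7]\[NH:2]C`: C5-C4 and C7-N2 form, C5-C7 and N2-C4 break. By its class are meant the steps of two public data sets, computed anew, that share its pattern of bonds formed, broken and changed in order between the same elements.

Now who is who. On the left stands `C[NH:2][CH:4]=O`, a formamide. C4 is its carbonyl carbon, carrying one hydrogen and a double bond to oxygen, and its third bond goes to N2. N2 carries one hydrogen and a methyl group. The partner, `[H]/N=[CH:7]\[CH2:5]C`, is an imine with a hydrogen on its nitrogen. C7 is the imine carbon, carrying one hydrogen and a double bond to that nitrogen, and its third bond goes to C5. C5 is a methylene carbon with a methyl group on it. Neither molecule has a ring or a formal charge.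

So this is an exchange between two carbons that each carry a double bond to a heteroatom: C4 gives up N2 and takes C5, while C7 gives up C5 and takes N2. All of the changing bonds are single bonds as drawn. The double bonds at C4 and C7 appear on both sides of the arrow. Note to self: no hydrogen changes its atom here, and C4, C7, N2 and C5 each keep the hydrogens they start with. At the saddle point the reacting atoms form a ring of four atoms, in the order C4, N2, C7, C5.

New in the products: C4 now bears C5 in the aldehyde `CCC=O`, and C7 now bears N2 in the amidine `[H]/N=C\NC`.

On geometries from B3LYP-D3(BJ)/def2-SVP throughout: electronic energies in the gas phase, with barriers from the separated molecules. This step's barrier reads 91.1 kcal/mol at B3LYP/def2-SVP and 83.1 kcal/mol at B3LYP-D3(BJ)/def2-SVP, a move by -8.0 kcal/mol. That move has a median of -8.1 kcal/mol in its class (34 steps computed alike) and runs from -9.6 kcal/mol to -6.8 kcal/mol in eight of ten: this step lies inside that span. The barrier at B3LYP/def2-SVP with the class's median added came within 1.5 kcal/mol of the barrier at B3LYP-D3(BJ)/def2-SVP in eight of ten or more of these steps: allow for as much on a next step of the class. For this step the sum is 83.0 kcal/mol and the barrier at B3LYP-D3(BJ)/def2-SVP 83.1 kcal/mol: 0.1 kcal/mol apart, within the allowance; without the median added the miss is 8.0 kcal/mol; this step is itself among the 34 steps counted.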